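Which groups sit on the reacting atoms of `CC(=O)c1cccc(-[n:5]2[n:3][n:8][c:9](C)[n:2]2)c1>>CC(=O)c1cccc([N-:5][N+:2]#[C:9]C)c1.[N:3]#[N:8]`? The ring nitrogen N5 bears a benzene ring, and that benzene ring carries an acetyl group meta to N5. The ring carbon C9 bears a methyl group. N2, N3 and N8 bear no substituent; each of them is bonded to ring atoms alone.

The step drawn here, read from left to right, is a loss of dinitrogen from a 2,5-disubstituted tetrazole to a nitrile imine.

How is the reactant put together? The tetrazole ring has five atoms, four of them nitrogen and one carbon. Read round the ring from the substituted nitrogen, the atoms run N5, N3, N8, C9, N2 and back to N5. C9 thus stands between N8 and N2, and N5 stands between N3 and N2. The reactant is drawn with no formal charges.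

Which bonds change? Two ring bonds break: C9-N8 breaks and N5-N3 breaks. These two bonds share no atom. With both of them gone, the N3 and N8 pair is cut away from the ring, and the remaining atoms N5, N2 and C9 form an open chain.

What is new in the products? N3-N8 is the triple bond of dinitrogen, `N#N`. In the nitrile imine `C[C:9]#[N+:2][N-:5]c1cccc(C(C)=O)c1`, C9-N2 is drawn as a triple bond, N2 carries a formal positive charge and N5 carries a formal negative charge.

Does anything else in the molecule take part? The acetyl group and the benzene ring are drawn alike on both sides of the reaction, and none of their bonds stands among those that change.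

Electronic energies in the gas phase, barriers from the minimum at the reactant end of the path; both levels on geometries from B3LYP-D3(BJ)/def2-SVP. From B3LYP-D3(BJ)/def2-SVP to ωB97M-V/def2-TZVP this step's barrier goes from 38.1 kcal/mol to 45.6 kcal/mol: by +7.5 kcal/mol. In its class, 40 steps computed alike, the same change comes to +7.5 kcal/mol in the median and to between +7.2 kcal/mol and +7.8 kcal/mol in eight of ten: this step lies inside that span. In eight of ten or more of these steps the class's median, added to the barrier at B3LYP-D3(BJ)/def2-SVP, gave the barrier at ωB97M-V/def2-TZVP to within 0.3 kcal/mol: on a next step of the class computed alike allow for that much. Held against this step: the sum, 45.6 kcal/mol, lies 0.0 kcal/mol from the barrier at ωB97M-V/def2-TZVP, 45.6 kcal/mol: inside the allowance.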